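`C[C:1]1(C)[O:2][CH:6]=[C:3]1Br`

What does changing the group on C3 do to the barrier and the transition state of this ring opening? The single change is that group: bromo in `CC1(C)OC=C1Br`, propanoyl in `CCC(=O)C1=COC1(C)C`. Each reactant is a four-membered ring with one oxygen in it and two methyl groups on one carbon. For the bromo member the opening is drawn as `C[C:1]1(C)[O:2][CH:6]=[C:3]1Br>>C[C:1](C)=[C:3](Br)[CH:6]=[O:2]`, and for the propanoyl member as `CCC(=O)[C:3]1=[CH:6][O:2][C:1]1(C)C>>CCC(=O)[C:3]([CH:6]=[O:2])=[C:1](C)C`. Where bonds are followed along the path, by bond order is meant the Wiberg bond order in the IAO basis, at B3LYP-D3(BJ)/def2-SVP. O2-C1 breaks, C3-C1 rises to a double bond, C6-C3 drops to a single bond, and O2-C6 rises to a double bond. C3 keeps both of its carbon neighbours, and the group on it stands next to C1, one end of the bond that breaks.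

The open questions are these. How high is the barrier in each member? How long is O2-C1 at each transition state, and where on the path does each transition state stand? Where does each step end?

The setting, unless another is named: electronic energy, ωB97M-V/def2-TZVP//B3LYP-D3(BJ)/def2-SVP, the gas phase, with a barrier measured from the reactant at its lowest located minimum. In this pair, from the propanoyl member to the bromo member the barrier in electronic energy above the reactant at its lowest located minimum at ωB97M-V/def2-TZVP//B3LYP-D3(BJ)/def2-SVP in the gas phase goes up by 4.5 kcal/mol, from 23.5 kcal/mol to 28.0 kcal/mol.

The bond to inspect at each saddle point is the one that breaks, O2-C1, whose carbon end carries C3 as a neighbour. O2-C1 at the transition state of the propanoyl member, 2.13 Å, is longer than that bond at the transition state of the bromo member, 2.08 Å. The position of each saddle point on the path comes next: the transition state of the bromo member is central, while the transition state of the propanoyl member is late.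

Each product is an open chain that keeps its group on C3, with C6 now an aldehyde carbon and a double bond from C3 to C1. At this end of the step, the reaction energy in electronic energy between the reactant and the product, each at its lowest located minimum at ωB97M-V/def2-TZVP//B3LYP-D3(BJ)/def2-SVP in the gas phase for the bromo member, -21.4 kcal/mol, is lower than that for the propanoyl member, -12.9 kcal/mol. To set beside the barrier pair already given, the barrier in electronic energy above the reactant at its lowest located minimum at B3LYP-D3(BJ)/def2-SVP in the gas phase for the bromo member, 24.1 kcal/mol, is higher than that for the propanoyl member, 19.7 kcal/mol.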